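The forecaster could see the structures and the bonds that change, but it could see no number of the calculation. The step as drawn is `c1cc(C(c2c[c:3]3[CH:6]CSc3cc2)=O)ccc1.O=C([CH:8]=[CH2:7])OC>>S1c2ccc(C(c3ccccc3)=O)c[c:3]2[C@H:6]([CH2:7][CH:8]C(OC)=O)C1`. What happens here is an addition of a carbon radical to an alkene that carries an acceptor group. The substrate has a five-membered ring holding the sulfur atom, fused to a benzene ring that carries the benzoyl group. In the substrate, C6 bears the unpaired electron and is bonded to the ring carbon C3. C7 is the terminal carbon of the methyl acrylate, and C8 is the alkene carbon that carries the ester group. The C6-C7 bond forms, C7-C8 falls to a single bond, and the unpaired electron stands on C8 in the product.

From the structures, a delocalised benzylic radical would be traded for an ester-stabilised radical, while a sigma bond would replace a pi bond. The step should therefore be exothermic, though it should be less so than for an unstabilised alkyl radical. The forecaster concluded that the transition state would have a long forming bond. It reasoned, mistakenly, that this bond would be somewhat longer than for simple alkyl radicals, since the benzylic radical would lose its delocalisation as it pyramidalised; such a loss in fact favours a later transition state and a shorter forming bond. The forecaster pictured the two bound partners as held by attraction between the large aromatic radical and the acrylate. It argued that part of this binding would be lost at the transition state. It reasoned that this lost binding should add to the intrinsic barrier of the addition.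

Both energies and geometries stem from OrbMol v2, a neural network potential. The scale is gas-phase electronic energy, from the complex of the two partners. For the new bond, the optimised structures give a C6-C7 separation of 1.55 Å at the path's product end and a C6-C7 distance of 2.16 Å in the transition structure. The guess of 2.30 Å for C6-C7 ended up 0.14 Å too long. The alkene bond of the methyl acrylate shows C7-C8 measuring 1.32 Å in the path's first minimum, a C7-C8 distance of 1.36 Å at the saddle and a C7-C8 distance of 1.48 Å at the product end of the path. The link between C6 and the aromatic ring shows a C3-C6 separation of 1.39 Å at the path's start, a C3-C6 distance of 1.43 Å in the transition state and a C3-C6 distance of 1.51 Å at the path's end. For the step as a whole, the calculation arrives at a reaction energy of -13.4 kcal/mol, between the minima at either end. The height of the transition state comes out as a barrier of 9.8 kcal/mol. The blind guess of 12.0 kcal/mol for the barrier lay 2.2 kcal/mol too high. Only one starting conformer and arrangement of the partners was followed. The potential approximates ωB97M-V with def2-TZVPD.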